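The question is how high the barrier of the step below lies, and what each quoted value of that barrier means. On the left of `CC(C)(C)C(=O)[N:7]=[S@@:3](C)[CH2:5][CH:6]=[CH2:1]>>CC(C)(C)C(=O)[N:7]([CH2:1][CH:6]=[CH2:5])[S:3]C`, S3 carries a methyl group and an allyl chain bound through C5, and it is doubly bonded to N7. N7 bears an acyl group whose carbonyl carbon holds a tert-butyl group. C1 is the terminal alkene carbon of the chain, joined to C6, and C6 is joined to C5. On the right, the chain is bound to N7 through C1, and S3 keeps its methyl group and its bond to N7. C1-N7 forms, C5-S3 breaks, C1-C6 and S3-N7 drop to single bonds and C6-C5 rises to a double bond.

As drawn, from left to right, this step is a [2,3] rearrangement of an allyl sulfilimine to an N-allyl sulfenamide.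

The forecaster reasoned that a concerted passage through a cyclic transition state would keep the barrier low. The forecaster thought the step would be clearly exothermic. It reasoned that a charge-separated sulfilimine would give way to a neutral covalent sulfenamide. The forecaster judged that the new carbon-nitrogen bond would be stronger than the carbon-sulfur bond lost.

Numbers need a convention: unless something else is named, an energy here is an electronic energy at ωB97M-V/def2-TZVP on geometries from B3LYP-D3(BJ)/def2-SVP in the gas phase, and a barrier is counted from the reactant at its lowest located minimum. The calculation gives a barrier in electronic energy above the reactant at its lowest located minimum at ωB97M-V/def2-TZVP//B3LYP-D3(BJ)/def2-SVP in the gas phase that comes to 27.7 kcal/mol. The blind forecast of 22.0 kcal/mol for the barrier in electronic energy above the reactant at its lowest located minimum at ωB97M-V/def2-TZVP//B3LYP-D3(BJ)/def2-SVP in the gas phase lies 5.7 kcal/mol under the calculated value.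

The same saddle point can be quoted in other kinds of energy. Zero-point vibration enters first, with a barrier in electronic energy with zero-point energy above the reactant at its lowest located minimum at ωB97M-V/def2-TZVP//B3LYP-D3(BJ)/def2-SVP in the gas phase that comes to 27.1 kcal/mol. The enthalpy of activation is the heat content of the saddle point minus that of the reactant, with zero-point and thermal energy counted on both sides. Here the step shows a barrier in enthalpy above the reactant at its lowest located minimum at ωB97M-V/def2-TZVP//B3LYP-D3(BJ)/def2-SVP in the gas phase that comes to 26.7 kcal/mol. Free energy comes next, with a barrier in free energy (harmonic, 1 atm) above the reactant at its lowest located minimum at ωB97M-V/def2-TZVP//B3LYP-D3(BJ)/def2-SVP in the gas phase that comes to 27.7 kcal/mol. The treatment of the low modes brings a barrier in free energy (low modes after Grimme, 1 atm) above the reactant at its lowest located minimum at ωB97M-V/def2-TZVP//B3LYP-D3(BJ)/def2-SVP in the gas phase that comes to 27.6 kcal/mol. The standard state comes in with a barrier in free energy (harmonic, 1 M) above the reactant at its lowest located minimum at ωB97M-V/def2-TZVP//B3LYP-D3(BJ)/def2-SVP in the gas phase that comes to 27.7 kcal/mol and with a barrier in free energy (low modes after Grimme, 1 M) above the reactant at its lowest located minimum at ωB97M-V/def2-TZVP//B3LYP-D3(BJ)/def2-SVP in the gas phase that comes to 27.6 kcal/mol.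

From where is the barrier counted? The reactant is one molecule, and its path starts at a minimum of its own, which is a second starting point. Back in bare electronic energy, this second starting point gives a barrier in electronic energy above the minimum at the reactant end of the path at ωB97M-V/def2-TZVP//B3LYP-D3(BJ)/def2-SVP in the gas phase that comes to 24.3 kcal/mol.

Now to where the step leads. The path ends with a reaction energy in electronic energy between the minima at the two ends of the path at ωB97M-V/def2-TZVP//B3LYP-D3(BJ)/def2-SVP in the gas phase that comes to -15.0 kcal/mol. The two minima also show a reaction energy in electronic energy between the minima at the two ends of the path at B3LYP-D3(BJ)/def2-SVP in the gas phase that comes to -21.3 kcal/mol. The relaxed molecules show a reaction energy in electronic energy between the separate, relaxed molecules of the two sides at ωB97M-V/def2-TZVP//B3LYP-D3(BJ)/def2-SVP in the gas phase that comes to -15.4 kcal/mol. The blind forecast of -25.0 kcal/mol for the reaction energy in electronic energy between the separate, relaxed molecules of the two sides at ωB97M-V/def2-TZVP//B3LYP-D3(BJ)/def2-SVP in the gas phase lies 9.6 kcal/mol under the calculated value.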